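Read as drawn, `O=[C:6]=[CH:2]/[CH:8]=[C:9](/Oc1ccccc1)[CH:5]=[CH2:7]>>O=[C:6]1[CH2:7][CH:5]=[C:9](Oc2ccccc2)[CH:8]=[CH:2]1` begins from an open chain with a ketene at one end, whose central carbon C6 is doubly bonded to oxygen and to C2, and a terminal vinyl group at the other, whose methylene end is C7.

The step drawn here, read from left to right, is a six-electron ring closure of a dienylketene to a cyclohexa-2,4-dienone.

C6 carries no hydrogen, whereas C7 carries two, and C2, C8 and C5 carry one each. The phenoxy group stands on C9, which lies between C8 and C5, two bonds along the chain from C7 and three from C6. The new bond C6-C7 forms between the ketene carbon and the methylene end. Along the chain, C6-C2 drops to a single bond, C2-C8 rises to a double bond, C8-C9 drops to a single bond, C9-C5 rises to a double bond, and C5-C7 drops to a single bond. What is new in the product is a six-membered carbon ring, in which C6 is a ketone carbon bonded to C2 and C7, and C7 is a ring methylene.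

Gas phase, electronic energies, barriers from the minimum at the reactant end of the path; the geometries come from B3LYP-D3(BJ)/def2-SVP.

The barrier of this step: 8.0 kcal/mol at B3LYP-D3(BJ)/def2-SVP; 9.0 kcal/mol at B3LYP-D3(BJ)/def2-TZVP; the move, +1.0 kcal/mol.

Among the 62 steps of its class computed alike the median move is +1.0 kcal/mol; between +0.8 kcal/mol and +1.2 kcal/mol lie eight of ten: this step lies inside that span.

For a next step of this class computed alike, add the class's median to its barrier at B3LYP-D3(BJ)/def2-SVP and allow 0.2 kcal/mol either way for the barrier at B3LYP-D3(BJ)/def2-TZVP: eight of ten or more of the counted steps lay inside.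

For this step the sum of 8.0 kcal/mol and the median is 9.0 kcal/mol; the barrier at B3LYP-D3(BJ)/def2-TZVP is 9.0 kcal/mol, 0.0 kcal/mol away, within the allowance; without the median the distance is 1.0 kcal/mol.

This step is itself among the 62 steps counted.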